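`O=[C:2](O)[O:4]N[C:9](=O)[NH2:1]`

Bonds to make and break, by label: C2-N1 and C9-O4 have to form, C2-O4 and C9-N1 have to break, in `O=[C:2](O)[O:4]N[C:9](=O)[NH2:1]>>O=[C:2](O)[NH2:1].O=[C:9]1N[O:4]1`. This step is classed by the bonds that change in it: a carbon-nitrogen bond forms, a carbon-oxygen bond forms, a carbon-nitrogen bond breaks and a carbon-oxygen bond breaks; the other members are steps that start from one molecule, taken from two public data sets and computed anew, that share this pattern. Membership goes by the changing bonds and by which of them share an atom, not by what else the molecule bears; the largest member has 9 non-hydrogen atoms.

The reactant, `[NH2:1][C:9](=O)N[O:4][C:2](=O)O`, is one open chain. At one end N1 is an amino nitrogen carrying two hydrogens, bonded to C9. C9 is a carbonyl carbon, and its remaining single bond runs to an unlabelled nitrogen with one hydrogen: N1, C9 and that nitrogen make up a urea unit. The unlabelled nitrogen is bonded to O4, and this nitrogen-oxygen single bond links the two halves of the chain. O4 is bonded to C2, a second carbonyl carbon, which also bears a hydroxyl group; C2 and its three oxygens make up a carbonate unit. Nothing carries a formal charge as drawn. At the saddle point C2, N1, C9 and O4 form a ring of four atoms. One molecule gives two. In `[NH2:1][C:2](=O)O`, carbamic acid, C2 now bears N1 as its amino group, next to its carbonyl oxygen and hydroxyl group. In `O=[C:9]1N[O:4]1` the new feature is a three-membered ring of C9, O4 and the unlabelled nitrogen, with the carbonyl oxygen on C9 outside the ring.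

The two barriers told here count from the minimum at the reactant end of the path; in this class one molecule passes through the saddle point; all at B3LYP-D3(BJ)/def2-SVP, geometries and harmonic frequencies too, as an ideal gas at 298.15 K and 1 atm. A Gibbs free energy of activation adds to the electronic barrier the changes in zero-point energy, thermal enthalpy and, times minus the temperature, entropy. For this step the calculation gives 71.4 kcal/mol in electronic energy and 70.3 kcal/mol in free energy: its correction is -1.1 kcal/mol. In the 104 steps counted for this class the median correction is -4.1 kcal/mol, four in five from -5.5 kcal/mol to -2.4 kcal/mol; this step's correction lies over that range. A margin of 1.7 kcal/mol around the electronic barrier less 4.1 kcal/mol took in at least four in five of these steps: keep it for a further step. Applied here the rule yields 67.3 kcal/mol, the calculation 70.3 kcal/mol; that leaves 3.0 kcal/mol, which is outside the margin.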